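Two bonds have to be made in `CO[c:6]1o[cH:7][cH:9][cH:3]1.c1coc(C[CH:1]=[O:4])n1>>CO[C@:6]12O[C@H:7]([CH:9]=[CH:3]1)[O:4][C@H:1]2Cc1ncco1`: C6-C1 and C7-O4. As drawn, from left to right, this step is a hetero-Diels-Alder reaction of a diene with a heterodienophile. C6 is the furan carbon that bears the methoxy group, and C7 is the other carbon next to the ring oxygen. C1 and O4 are the carbon and the oxygen of the aldehyde group, and C1 also carries the methylene group that leads to the oxazole ring. Inside the furan ring, C6-C3 drops to a single bond, C9-C7 drops to a single bond and C3-C9 rises to a double bond. In the aldehyde group, C1-O4 drops to a single bond. The ring oxygen stays bonded to both C6 and C7, and in the product it bridges them.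

At the saddle point the reacting atoms form a ring of six atoms, and the shape is exo. That saddle point and the minima on both sides were optimised at B3LYP-D3(BJ)/def2-SVP; PBE0-D3(BJ)/def2-SVP and PBE0-D3(BJ)/def2-TZVP are single points on those geometries. How high does the saddle point stand at the level of the geometry? What does each single point do to that number? And what becomes of the energy between the two sides of the step?

Unless the sentence names something else, read every energy as electronic energy at B3LYP-D3(BJ)/def2-SVP in the gas phase and every barrier as measured from the separated molecules. The first single point keeps the basis set and exchanges the functional. In the calculation, with B3LYP-D3(BJ)/def2-SVP as the reference, PBE0-D3(BJ)/def2-SVP//B3LYP-D3(BJ)/def2-SVP gives a barrier, counted from the separated molecules, that is 2.9 kcal/mol lower, in electronic energy in the gas phase. The second single point exchanges the basis set as well. As computed, with B3LYP-D3(BJ)/def2-SVP as the reference, PBE0-D3(BJ)/def2-TZVP//B3LYP-D3(BJ)/def2-SVP gives a barrier, counted from the separated molecules, that is 1.3 kcal/mol higher, in electronic energy in the gas phase.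

For the barriers themselves, the calculation finds that, with the saddle point and the minima on both sides kept as optimised at B3LYP-D3(BJ)/def2-SVP, the barrier in electronic energy above the separated molecules in the gas phase comes to 20.8 kcal/mol at B3LYP-D3(BJ)/def2-SVP, 17.9 kcal/mol at PBE0-D3(BJ)/def2-SVP and 22.1 kcal/mol at PBE0-D3(BJ)/def2-TZVP.

The last question leads from the two reactants to the product. The calculation gives a reaction energy of 0.1 kcal/mol between the separate, relaxed molecules of the two sides, in electronic energy at B3LYP-D3(BJ)/def2-SVP in the gas phase. The first single point returns a reaction energy of -7.2 kcal/mol between the separate, relaxed molecules of the two sides, in electronic energy at PBE0-D3(BJ)/def2-SVP//B3LYP-D3(BJ)/def2-SVP in the gas phase. The second returns a reaction energy of -3.6 kcal/mol between the separate, relaxed molecules of the two sides, in electronic energy at PBE0-D3(BJ)/def2-TZVP//B3LYP-D3(BJ)/def2-SVP in the gas phase.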